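The forecaster had the structures, the bonds that change, the level, the medium and the question before it, and none of the numbers of the calculation. The reaction as drawn is `COC(=O)C[N+:1](=[CH2:5])[O-:3].Fc1ccc([C:9]#[CH:7])cc1>>COC(=O)C[N:1]1[CH2:5][C:9](c2ccc(F)cc2)=[CH:7][O:3]1`. The step drawn here, read from left to right, is a 1,3-dipolar cycloaddition of a nitrone to an alkyne. Partner A is `[CH2:5]=[N+:1]([O-:3])CC(=O)OC`, which bears N1, O3 and C5, and partner B is `[CH:7]#[C:9]c1ccc(F)cc1`, which bears C7 and C9.

In partner A, the formally positive N1 carries a double bond to C5, a single bond to the formally negative O3, and a methylene group that leads to the ester group. In partner B, the triple bond joins C7, the terminal carbon with its hydrogen, to C9, which bears the fluorophenyl ring. In the product, C5 is joined to C9 and O3 to C7, so N1, C5, C9, C7 and O3 make up a ring of five atoms with a double bond between C9 and C7. Two bonds form, C5-C9 and O3-C7, and C5-N1 drops to a single bond.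

The forecaster reasoned that C5 was unencumbered and that C9 was conjugated with the fluorophenyl ring. It concluded that the carbon-carbon bond should form somewhat ahead of the carbon-oxygen bond, and that it should be the shorter of the two at the transition state. The forecaster pictured a central transition state. The forecaster argued that the linear alkyne must bend on its way into the ring. That bending should weigh on the barrier above the complex of the two partners. It reasoned that the binding within that complex should add to the barrier in the gas phase.

The calculation locates a saddle point with a single imaginary frequency of 407i cm-1, and the path has a single stage. For the carbon-carbon contact, the optimised structures have C5-C9 at 1.52 Å at the product end of the path and C5-C9 at 2.26 Å at the transition state. The forecast of 2.20 Å for C5-C9 was 0.06 Å too short, which counts as a hit. For the carbon-oxygen contact, the corresponding values are O3-C7 at 1.36 Å at the product end of the path and O3-C7 at 2.07 Å at the transition state. The forecast of 2.32 Å for O3-C7 was 0.25 Å too long. The guess that the carbon-carbon bond would be the shorter of the two at the transition state does not hold.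

Bond orders give a second measure, and by bond order is meant the Wiberg bond order in the IAO basis, at B3LYP-D3(BJ)/def2-SVP. The two forming bonds reach a bond order of 0.31 for C5-C9 at the transition state and a bond order of 0.33 for O3-C7. At that saddle point, the bonds within the partners show a bond order of 1.41 for C5-N1, a bond order of 2.44 for C9-C7 and a bond order of 1.23 for N1-O3. C5-C9 has covered 31% of the way to its product bond order, and O3-C7 has covered 30% of the way to its product bond order. On average the two forming bonds stand at 31% of their change in bond order. On the position of the saddle point along the path, the blind forecast that the transition state would be central does not hold: the transition state is early. C5-C9 and O3-C7 are about equally far along at the transition state, and along the path C5-C9 and O3-C7 change together. C5-C9 makes up 60% of the stretching of the two forming bonds in the imaginary mode, and O3-C7 makes up 40% of the stretching of the two forming bonds in the imaginary mode.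

What remains is the energy of the step. What follows is electronic energy at ωB97M-V/def2-TZVP on geometries from B3LYP-D3(BJ)/def2-SVP in the gas phase, with each barrier counted from the complex of the two partners, wherever nothing else is named. The step has a -47.1 kcal/mol reaction energy in electronic energy between the minima at the two ends of the path at ωB97M-V/def2-TZVP//B3LYP-D3(BJ)/def2-SVP in the gas phase. The frontier orbitals of the partners come next. Partner A has the HOMO of partner A at -6.4 eV at B3LYP-D3(BJ)/def2-SVP and the LUMO of partner A at -1.0 eV at B3LYP-D3(BJ)/def2-SVP. Partner B has the HOMO of partner B at -6.5 eV at B3LYP-D3(BJ)/def2-SVP and the LUMO of partner B at -1.1 eV at B3LYP-D3(BJ)/def2-SVP. Across the two partners, the gap from the HOMO of partner B to the LUMO of partner A at B3LYP-D3(BJ)/def2-SVP, 5.6 eV, is larger than the gap from the HOMO of partner A to the LUMO of partner B at B3LYP-D3(BJ)/def2-SVP, 5.3 eV. Bringing the partners into their transition-state shapes has a cost, and the electronic distortion energy of partner B at B3LYP-D3(BJ)/def2-SVP in the gas phase, 11.1 kcal/mol, is smaller than that of partner A, 13.0 kcal/mol. The same saddle point can be scored by several methods. Keeping the structures of the saddle point and of the minima on both sides as B3LYP-D3(BJ)/def2-SVP gave them, the barrier in electronic energy above the complex of the two partners in the gas phase is 14.7 kcal/mol at B3LYP-D3(BJ)/def2-SVP, 17.4 kcal/mol at M06-2X/6-311+G(d,p), 15.3 kcal/mol at M06-2X/6-31G(d), 18.7 kcal/mol at ωB97X-D/6-311+G(d,p) and 17.8 kcal/mol at ωB97M-V/def2-TZVP. The blind forecast of 15.5 kcal/mol for the barrier in electronic energy above the complex of the two partners at ωB97M-V/def2-TZVP//B3LYP-D3(BJ)/def2-SVP in the gas phase was 2.3 kcal/mol too low.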